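The reactant `[H]/N=[C:7]1\O[C@H](C)[C@@H:6]1[NH2:9]` is a four-membered ring made of one oxygen and three carbons. C7 is the ring carbon that carries the exocyclic imine nitrogen and is also bonded to the ring oxygen. Its ring neighbour C6 bears a hydrogen and the amino nitrogen N9, and the remaining ring carbon holds a methyl group. In the product `[H]/N=[C:7]1/[NH2+:9][CH-:6][C@@H](C)O1` the ring counts five atoms, N9 is drawn as an ammonium nitrogen and C6 as a carbanion. Two bonds change. C7-N9 forms, and C7-C6 breaks. N9, C6 and C7 are mutually adjacent, so the reacting atoms make up a ring of three atoms at the transition state, and N9 ends up between C6 and C7.

From the structures alone, the forecaster reasoned that the lone pair on N9 could reach C7 only through this three-membered arrangement. It reasoned that the nitrogen would have to bond to C7 to weaken the carbon-carbon bond, and that only then would the electron pair be pushed onto C6. The path was therefore expected to run as two staggered events through a single saddle point. The forecaster judged the product to be costly, since the carbanion at C6 would have no conjugating group beside it. The transition state should then look like the product. The barrier was expected to combine the poor geometry of attack from an adjacent atom with the cost of making the carbanion.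

Following the path calls for conventions: what follows is electronic energy at B3LYP-D3(BJ)/def2-SVP in the gas phase wherever nothing else is named, with each barrier counted from the minimum at the reactant end of the path, and the bond orders are of Wiberg's kind, in the IAO basis. The place to look at the reactant end is the distance between N9 and C7, set against the ring bond that C7 still holds to C6: at 27% of the stretch of the path in which the bonds change the electronic energy at B3LYP-D3(BJ)/def2-SVP in the gas phase is 52.9 kcal/mol above the minimum at the reactant end of the path, with C7-N9 at 1.81 Å (bond order 0.28), C7-C6 at 1.59 Å (0.85). How high does the path go from there? The calculation gives a barrier of 67.5 kcal/mol in electronic energy above the minimum at the reactant end of the path at B3LYP-D3(BJ)/def2-SVP in the gas phase. A single-point energy on the same geometry gives a barrier of 67.7 kcal/mol in electronic energy above the minimum at the reactant end of the path at ωB97M-V/def2-TZVP//B3LYP-D3(BJ)/def2-SVP in the gas phase. On the height, the blind forecast of 50.0 kcal/mol for the barrier in electronic energy above the minimum at the reactant end of the path at B3LYP-D3(BJ)/def2-SVP in the gas phase came out 17.5 kcal/mol too low.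

Where does this summit stand among the bond changes? In the calculation, the transition state lies at 55% of the stretch of the path in which the bonds change. On its position, the blind forecast that the transition state would be late does not hold: judged by how far the bond changes have come, the transition state is central.

Beyond the summit, the thing to watch is the separation of C6 from C7 while N9 settles into its new place in the ring: at 75% of the stretch of the path in which the bonds change the electronic energy at B3LYP-D3(BJ)/def2-SVP in the gas phase is 64.0 kcal/mol above the minimum at the reactant end of the path, with C7-N9 at 1.50 Å (bond order 0.82), C7-C6 at 1.90 Å (0.31).

The remaining questions concern the timing of the two bond changes. The calculation finds that C7-N9 is half changed at 39% of the stretch of the path in which the bonds change, while C7-C6 is half changed at 61% of that stretch. On the sequence, the blind forecast that C7-N9 would change before C7-C6 along the path holds: along the path C7-C6 lags behind C7-N9. On the shape of the path, the forecast that the path would run in two stages does not hold: along the path the bonds change in one stage.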